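Good morning, everyone. Start with what the drawing gives you, the groups on and next to the reacting atoms in `[BH3-:9][NH3+:5].COC(OC)[C:6](C(F)F)=[O:8]>>[BH2:9][NH2:5].COC(OC)[C@@H:6](C(F)F)[OH:8]`.

What sits on C6? In the ketone `COC(OC)[C:6](=[O:8])C(F)F`, C6 is the carbonyl carbon, double-bonded to O8, and its two other neighbours are both carbons. One is the carbon of a difluoromethyl group, with two fluorines and one hydrogen on it. The other is the carbon of a dimethoxymethyl group, with two methoxy groups and one hydrogen on it. C6 itself carries no hydrogen, and O8 has C6 as its only neighbour.

And the other partner? In the amine borane `[BH3-:9][NH3+:5]`, B9 and N5 are bonded to each other. B9 carries three hydrogens, H9 among them, and N5 carries three hydrogens, H5 among them. The drawing puts a formal minus charge on B9 and a formal plus charge on N5.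

As drawn, from left to right, this step is a transfer of two hydrogens from an amine borane to a carbonyl group.

Which hydrogen goes where? H5 starts on N5 and ends on O8. H9 starts on B9 and ends on C6. Count the bonds with me: two form, H5-O8 and H9-C6, and two break, H5-N5 and B9-H9. All four changes are drawn in the same step.

What becomes of the carbonyl group? C6-O8 drops to a single bond, and O8 ends as a hydroxyl oxygen carrying the former H5. C6 now has four different groups around it: the former H9, that hydroxyl group, the difluoromethyl group and the dimethoxymethyl group. The product `COC(OC)[C@H:6]([OH:8])C(F)F` is drawn with one defined configuration at C6.

What is left on the other side? In `[BH2:9][NH2:5]`, B9 and N5 are still bonded to each other, each with two hydrogens, and the drawing shows neither atom with a formal charge. The two fluorines, the two methoxy groups and the remaining hydrogens on B9 and N5 stay where they are in the drawing, from the left side of the arrow to the right.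

Counted from the complex of the two partners, the energies are electronic, at B3LYP-D3(BJ)/def2-SVP in the gas phase; how far a bond has come is measured by the share made of its change in Wiberg bond order from end to end of the path. The step has a barrier of 4.4 kcal/mol and a reaction energy of -25.5 kcal/mol. At the saddle point H5-O8 measures 1.48 Å (bond order 0.21), H9-C6 measures 1.41 Å (bond order 0.38), H5-N5 measures 1.10 Å (bond order 0.68) and B9-H9 measures 1.35 Å (bond order 0.53). At the saddle point the four forming and breaking bonds have come 34% of their way on the mean; its class, 235 steps computed alike, has a median of 38%, with eight of ten from 34% to 40%: this step lies at the lower edge of that span, within a point of its end. These steps split at their median reaction energy, -17.5 kcal/mol: the more downhill half has its saddle points at a median of 36%, the other half at 39%: in this class the bonds have come less far at the saddle points of the more downhill steps; this step is of the more downhill half. The 167 classes computed alike, cut in three by their median reaction energies: in the most downhill third (-107.9 kcal/mol to -35.0 kcal/mol) the classes' saddle points lie at a median of 26%, in the middle third at 39%, in the third at the uphill end (-7.8 kcal/mol to +38.4 kcal/mol) at 51%; this step's class, at -17.5 kcal/mol, is of the middle third; for related steps textbooks know this direction, the more downhill the earlier the saddle point, as the Hammond postulate. In this step's class the bonds have come within 4 points of the class's median in eight of ten or more of the steps: so much to allow for on a next step of the class; less far the more downhill that next step is.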